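Groups at the reacting atoms, read off the drawing: in `C[C:7](N)=[O:1].C[C:3]1([NH2:2])C[CH2:6]1>>[H]/[N:2]=[C:3](/C)C[CH2:6][C:7](C)(N)[OH:1]` the carbonyl carbon C7 of acetamide carries a methyl group and an amino group, and C3 of the amine carries a methyl group and the amino nitrogen N2.

In this step, as in every member of its class, a carbon-carbon bond forms, a hydrogen-oxygen bond forms, a carbon-carbon bond breaks, a hydrogen-nitrogen bond breaks, a carbon-nitrogen single bond becomes a double bond and a carbon-oxygen double bond becomes a single bond; the members are steps that start from two molecules, all from a public data set and recomputed here. In the steps of one class the same bonds change and the same ones share an atom; the members have at most 10 non-hydrogen atoms.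

C3 is also a ring carbon of the amine, whose cyclopropane ring has three carbons: C3, the methylene carbon C6 and one unlabelled methylene. O1 is the carbonyl oxygen, doubly bonded to C7 as drawn. N2 carries two hydrogens, and H2 is the one that changes partner. C3-C6 breaks, which opens the cyclopropane, and C6-C7 forms, joining the methylene end of the amine to the amide carbon. N2-H2 breaks and H2-O1 forms in the same step. C3-N2 rises to a double bond, and C7-O1 drops to a single bond. At the saddle point the reacting atoms form a ring of six atoms: C3, C6, C7, O1, H2 and N2. The product is one open chain. New in it are the imine at C3, with one hydrogen left on N2, and a C7 that now bears a methyl group, an amino group, a hydroxyl group made of O1 and the former H2, and C6.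

On geometries from B3LYP-D3(BJ)/def2-SVP throughout: electronic energies in the gas phase, with barriers from the separated molecules. At M06-2X/def2-TZVP this step's barrier is 52.7 kcal/mol, at ωB97M-V/def2-TZVP 52.3 kcal/mol: a move by -0.4 kcal/mol. That move has a median of +1.6 kcal/mol in its class (98 steps computed alike) and runs from +0.6 kcal/mol to +2.7 kcal/mol in eight of ten: this step lies under the lower end of that span. For a next step computed alike expect the barrier at ωB97M-V/def2-TZVP within 1.1 kcal/mol of its barrier at M06-2X/def2-TZVP plus the class's median: the sum lay that near in eight of ten or more of the steps counted. With nothing added this step's barrier at M06-2X/def2-TZVP lies 0.4 kcal/mol from the one at ωB97M-V/def2-TZVP; the class's median brings it to 54.3 kcal/mol, which is 2.0 kcal/mol off: outside the allowance; on this step the median added makes the miss larger, not smaller. This step belongs to the 98 steps counted.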